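In `COC(=O)[c:3]1nc[cH:6][n:2][n:5]1.c1ccc([C:1]#[CH:8])nc1>>COC(=O)[c:3]1nc[cH:6][c:1](-c2ccccn2)[cH:8]1.[N:2]#[N:5]`, the ester group sits on C3 of a six-membered ring with three nitrogens, and C3 is bonded to N5. C6 carries a hydrogen and is bonded to N2, and N2 is bonded to N5. The remaining ring nitrogen sits on C3 and the remaining ring carbon on C6; these two are bonded to each other and both stay in the ring. C3 and C6 stand opposite each other. In the alkyne, C8 is the terminal carbon with its hydrogen, and C1 carries the pyridine ring. So both groups sit directly on reacting atoms. C3-C8 and C6-C1 are the two bonds that form, and C3-N5 and N2-C6 are the two bonds that break. N5 and N2 leave as dinitrogen, and a new pyridine ring carries the ester group on C3 and the pyridine ring of the alkyne on C1.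

The step drawn here, read from left to right, is a Diels-Alder reaction of a triazine or pyridazine with an alkyne in which dinitrogen leaves in the same kinetic step. From the saddle point the path followed at this level leads down to the aromatic ring and N2 and passes the bicyclic adduct's geometry without stopping at a minimum.

The saddle point and the minima on both sides were optimised at B3LYP-D3(BJ)/def2-SVP; each other level is a single point on those structures. Two questions stay open from the drawing alone. How high is the barrier of this step, and how far does that number differ from level to level? What follows is electronic energy at B3LYP-D3(BJ)/def2-SVP in the gas phase wherever nothing else is named, with each barrier counted from the separated molecules.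

Two of the other levels are built on the functional of the geometry. For the first of them, in electronic energy in the gas phase, the change from B3LYP-D3(BJ)/def2-SVP to B3LYP/6-31G(d)//B3LYP-D3(BJ)/def2-SVP raises the barrier, counted from the separated molecules, by 8.6 kcal/mol (this shift includes the effect of dropping the dispersion correction). For the second, in electronic energy in the gas phase, the change from B3LYP-D3(BJ)/def2-SVP to B3LYP-D3(BJ)/def2-TZVP//B3LYP-D3(BJ)/def2-SVP raises the barrier, counted from the separated molecules, by 3.7 kcal/mol. Two further levels use a second functional, each with its own basis set. With the first basis set, in electronic energy in the gas phase, the change from B3LYP-D3(BJ)/def2-SVP to M06-2X/6-311+G(d,p)//B3LYP-D3(BJ)/def2-SVP raises the barrier, counted from the separated molecules, by 2.8 kcal/mol. With the second, in electronic energy in the gas phase, the change from B3LYP-D3(BJ)/def2-SVP to M06-2X/6-31G(d)//B3LYP-D3(BJ)/def2-SVP raises the barrier, counted from the separated molecules, by 1.3 kcal/mol. A third functional appears in the last level. There, in electronic energy in the gas phase, the change from B3LYP-D3(BJ)/def2-SVP to ωB97X-D/6-311+G(d,p)//B3LYP-D3(BJ)/def2-SVP raises the barrier, counted from the separated molecules, by 5.5 kcal/mol.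

Now the barriers themselves, opening with the geometry's own level and then in the same order. Keeping the structures of the saddle point and of the minima on both sides as B3LYP-D3(BJ)/def2-SVP gave them, the barrier in electronic energy above the separated molecules in the gas phase is 14.8 kcal/mol at B3LYP-D3(BJ)/def2-SVP, 23.4 kcal/mol at B3LYP/6-31G(d), 18.5 kcal/mol at B3LYP-D3(BJ)/def2-TZVP, 17.6 kcal/mol at M06-2X/6-311+G(d,p), 16.1 kcal/mol at M06-2X/6-31G(d) and 20.3 kcal/mol at ωB97X-D/6-311+G(d,p).

Now the reaction energies, again in that order. The geometry's own level comes to a -108.2 kcal/mol reaction energy in electronic energy between the separate, relaxed molecules of the two sides at B3LYP-D3(BJ)/def2-SVP in the gas phase. Next come a -104.1 kcal/mol reaction energy in electronic energy between the separate, relaxed molecules of the two sides at B3LYP/6-31G(d)//B3LYP-D3(BJ)/def2-SVP in the gas phase and a -106.7 kcal/mol reaction energy in electronic energy between the separate, relaxed molecules of the two sides at B3LYP-D3(BJ)/def2-TZVP//B3LYP-D3(BJ)/def2-SVP in the gas phase. The second functional gives a -108.8 kcal/mol reaction energy in electronic energy between the separate, relaxed molecules of the two sides at M06-2X/6-311+G(d,p)//B3LYP-D3(BJ)/def2-SVP in the gas phase and a -109.6 kcal/mol reaction energy in electronic energy between the separate, relaxed molecules of the two sides at M06-2X/6-31G(d)//B3LYP-D3(BJ)/def2-SVP in the gas phase. The third gives a -108.7 kcal/mol reaction energy in electronic energy between the separate, relaxed molecules of the two sides at ωB97X-D/6-311+G(d,p)//B3LYP-D3(BJ)/def2-SVP in the gas phase.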